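`Cl[C:6]([CH:9]=[CH2:8])=[CH2:7].O=C[C:5](Cl)=[CH2:3]`

Six atoms make up the ring in which the bonds change: C7, C6, C9 and C8 come from one molecule, C3 and C5 from the other. The four-atom stretch is the diene `C=CC(=C)Cl`, labelled `Cl[C:6]([CH:9]=[CH2:8])=[CH2:7]`. Its chain runs C7, C6, C9, C8, with methylene ends at C7 and C8, a lone hydrogen on C9 and a chlorine on C6, the inner carbon next to C7. The two-atom stretch is the alkene `C=C(Cl)C=O`, labelled `O=C[C:5](Cl)=[CH2:3]`. Here C3 is a bare methylene end, and C5 carries a chlorine and a formyl group and no hydrogen. Note for later: the formyl carbon is tied straight to C5 and stays outside the reacting ring.

Now the changes. Two new carbon-carbon bonds form: C8-C3 closes between a methylene end of each molecule, and C7-C5 closes between the diene's remaining methylene end and the carbon with the chlorine and the formyl group. C6-C7 drops to a single bond. C8-C9 drops to a single bond. C3-C5 drops to a single bond. C9-C6 rises to a double bond. No bond breaks. The transition state here is exo, with the formyl group's carbonyl s-cis to the reacting C3-C5 double bond.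

The product is the cyclohexene `O=C[C@]1(Cl)CCC=C(Cl)C1`, labelled `O=C[C@@:5]1(Cl)[CH2:7][C:6](Cl)=[CH:9][CH2:8][CH2:3]1`. Walk round its six-membered ring from C5: C7, C6, C9, C8, C3, and back to C5. C5 is a quaternary ring carbon, the one stereocentre as drawn, still holding its chlorine and its formyl group, which is still an aldehyde. C7 is a methylene between C5 and C6, so the two chlorines end up one carbon apart. C6 keeps its chlorine on the ring double bond, C9 keeps its hydrogen, and C8 and C3 are neighbouring methylenes.

For this reaction's class there is a card, counted over 39 reactions that we computed ourselves; as drawn, each is a Diels-Alder reaction, and each has a path that joins its two ends; all of them are computed here along the path that puts the dienophile's carbonyl, cyano or nitro group exo (away from the diene's inner carbons) and places the carbon that bears it 1,3 to the diene's substituted carbon on the new ring, and pair a 2-substituted open-chain diene with a 1,1-disubstituted alkene. At ωB97M-V/def2-TZVP//B3LYP-D3(BJ)/def2-SVP in the gas phase, all energies are electronic; a barrier counts from the separated molecules. On the card the middle eight tenths of the barriers run from 15.8 kcal/mol to 18.5 kcal/mol, around a median of 17.6 kcal/mol. How far such an estimate carries, the members show: left out in turn and given the median of the others, they are missed by 1.0 kcal/mol on the mean; for 90% of them the estimate lies within two kcal/mol. For this reaction the estimate, the median of the other members, is 17.6 kcal/mol. The calculation gives a barrier of 17.3 kcal/mol. This barrier lies inside the span in which eight of ten of the card's barriers lie. At 0.3 kcal/mol too high, the estimate's miss is smaller than the card's mean error of 1.0 kcal/mol. At the saddle point, C8-C3 measures 1.99 Å to 2.11 Å in eight of ten of the card's reactions, 2.05 Å by the card's estimate and 2.02 Å in the calculation; C7-C5 measures 2.45 Å to 2.64 Å in eight of ten of the card's reactions, 2.53 Å by the card's estimate and 2.62 Å in the calculation. The saddle point is early, judged by how far the bond changes have come.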